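Could you walk me through what happens when this sulfine meets this alkyne, bond by bond?

Gladly, and we will take it slowly. Let us start at the reactant end of the path, with the two partners exactly as drawn: `CC(C)/[CH:9]=[S+:1]/[O-:4].FC(F)C[C:5]#[CH:7]>>CC(C)[C@@H:9]1[S:1][O:4][CH:7]=[C:5]1CC(F)F`. The step drawn here, read from left to right, is a 1,3-dipolar cycloaddition of a sulfine (a thiocarbonyl oxide) to an alkyne. This sulfine has two forms, and this step starts from the one with the larger group on carbon across from the oxygen; its barrier and reaction energy count from that form alone.

Now read the left-hand side atom by atom. C9 carries a hydrogen and an isopropyl group, and it is double-bonded to S1. S1 bears a positive formal charge and is bonded to O4, which bears a negative one. In the alkyne, C7 carries a hydrogen and is triple-bonded to C5, and C5 carries the difluoroethyl chain.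

Then read the right-hand side. The product holds a five-membered ring of C9, S1, O4, C7 and C5, and S1 and O4 are both drawn neutral. Two bonds form: C9-C5 and O4-C7. C9-S1 drops to a single bond. C5-C7 is a double bond in the product, with C7 still carrying its hydrogen. S1-O4 is drawn as a single bond on both sides.

That is all the drawing tells us, so now we turn to the calculation. Throughout, energies are given in electronic energy at B3LYP-D3(BJ)/def2-SVP in the gas phase and a barrier is counted from the complex of the two partners, unless something else is named, and bond orders are Wiberg bond orders in the IAO basis and charges are IAO charges.

Keep your eye on the two new bonds, C9-C5 and O4-C7: 26% into the stretch of the path in which the bonds change, the electronic energy at B3LYP-D3(BJ)/def2-SVP in the gas phase stands at 17.0 kcal/mol above the complex of the two partners; C9-C5 is 2.41 Å long (bond order 0.19), O4-C7 is 2.23 Å long (0.19).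

Where on the path does the transition state lie? 38% of the stretch of the path in which the bonds change lies before the transition state. At that saddle point the calculation finds an 18.7 kcal/mol barrier at B3LYP-D3(BJ)/def2-SVP in the gas phase, in electronic energy, above the complex of the two partners. The same saddle point also has a 26.2 kcal/mol barrier at ωB97M-V/def2-TZVP//B3LYP-D3(BJ)/def2-SVP in the gas phase, in electronic energy, above the complex of the two partners.

How far have the bond changes come at that saddle point? Judged by how far the bond changes have come at the transition state, 30% on average (under 40% early, over 60% late), the transition state is early; the per cent of the stretch says where it lies on the way, which is another measure. And how do the two new bonds compare with each other there? C9-C5 and O4-C7 are about equally far along at the transition state. Do they change together along the path, or one after the other? Along the path C9-C5 and O4-C7 change together. Along the path the bonds change in one stage.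

Now return to C9-C5 and O4-C7 once again: 50% into the stretch of the path in which the bonds change, the electronic energy at B3LYP-D3(BJ)/def2-SVP in the gas phase stands at 16.2 kcal/mol above the complex of the two partners; C9-C5 is 2.15 Å long (bond order 0.50), O4-C7 is 1.96 Å long (0.50). The path goes on beyond the point at 50% of that stretch: the energy there is still 75.5 kcal/mol above the minimum at the product end of the path. The whole step has a reaction energy of -59.3 kcal/mol at B3LYP-D3(BJ)/def2-SVP in the gas phase, in electronic energy, between the minima at the two ends of the path. The def2-SVP basis is too small for the bonds of oxidised sulfur. This step's reaction energy is better taken from ωB97M-V/def2-TZVP, which on the same geometries gives -48.6 kcal/mol.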